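In `C[S:1]Cc1cccc(Cl)c1`, S1 carries a methyl group and a benzyl group whose ring bears a chlorine atom meta to the benzylic carbon. In `C[CH2:3][Cl:5]`, C3 carries a methyl group and Cl5, and both reactants are neutral. As drawn, the reaction is `C[S:1]Cc1cccc(Cl)c1.C[CH2:3][Cl:5]>>C[S@@+:1](Cc1cccc(Cl)c1)[CH2:3]C.[Cl-:5]`. On the right, S1 carries three carbon groups and a formal positive charge, and Cl5 stands alone as chloride. As drawn, from left to right, this step is a bimolecular alkylation of a sulfide by an alkyl halide to a sulfonium salt. S1-C3 forms and C3-Cl5 breaks.

From these structures one would expect the sulfur lone pair of S1 to attack C3 from the side opposite Cl5. The forecaster reasoned that bond making and bond breaking would share a single transition state with no intermediate. The path should then run in one stage. The forecaster judged that the remote chlorine on the ring would matter little. It reasoned that making a cation and an anion from neutral partners would cost energy on the way to the transition state. The forecaster judged chloride an adequate leaving group but no excellent one. It expected a substantial part of the outcome to rest on these two features of the reactants: a weakly basic neutral sulfide and that leaving group. Such partners should give a late transition state. The forecaster expected C3-Cl5 to loosen ahead of S1-C3.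

The questions for the calculation are where the transition state lies, how the two bonds change and how high the path reaches. Unless something else is named, an energy here is an electronic energy at B3LYP-D3(BJ)/ma-def2-SVP (with p functions on hydrogen) in a conductor-like polarizable continuum model of acetonitrile, and a barrier is counted from the complex of the two partners; the geometries were optimised in that medium too. The bond orders are of Wiberg's kind, in the IAO basis.

Along the path, the atoms to watch are S1, C3 and Cl5. 24% into the stretch of the path in which the bonds change, the electronic energy at B3LYP-D3(BJ)/ma-def2-SVP (with p functions on hydrogen) in a conductor-like polarizable continuum model of acetonitrile stands at 13.7 kcal/mol above the complex of the two partners; S1-C3 is 2.75 Å long (bond order 0.14), C3-Cl5 is 2.19 Å long (0.68).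

Where does the transition state lie? The transition state lies at 47% of the stretch of the path in which the bonds change. The blind forecast that the transition state would be late does not hold: judged by how far the bond changes have come at the transition state, 48% on average (under 40% early, over 60% late), the transition state is central; the per cent of the stretch says where it lies on the way, which is another measure.

How high does the path reach? The calculation gives a 25.2 kcal/mol barrier in electronic energy above the complex of the two partners at ωB97M-V/def2-TZVP//B3LYP-D3(BJ)/ma-def2-SVP (with p functions on hydrogen) in a conductor-like polarizable continuum model of acetonitrile. Beside it stands a 17.3 kcal/mol barrier in electronic energy above the complex of the two partners at B3LYP-D3(BJ)/ma-def2-SVP (with p functions on hydrogen) in a conductor-like polarizable continuum model of acetonitrile. The blind forecast of 28.0 kcal/mol for the barrier in electronic energy above the complex of the two partners at B3LYP-D3(BJ)/ma-def2-SVP (with p functions on hydrogen) in a conductor-like polarizable continuum model of acetonitrile came out 10.7 kcal/mol too high.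

Do the two bonds change together or one after the other? S1-C3 is half changed at 56% of the stretch of the path in which the bonds change, and C3-Cl5 is half changed at 41% of that stretch. Concerning the sequence, the blind forecast that C3-Cl5 would change before S1-C3 along the path has the numbers leaning in its favour: they put C3-Cl5 ahead, though not by enough on every measure for a firm call. On the form of the path, the forecast that the path would run in one stage holds: the path runs in one stage.

Beyond the transition state, the same three atoms are the ones to watch. 72% into the stretch of the path in which the bonds change, the electronic energy at B3LYP-D3(BJ)/ma-def2-SVP (with p functions on hydrogen) in a conductor-like polarizable continuum model of acetonitrile stands at 12.4 kcal/mol above the complex of the two partners; S1-C3 is 2.25 Å long (bond order 0.67), C3-Cl5 is 2.69 Å long (0.15). In the calculation, at 72% of that stretch the path is not yet at its end: the energy there lies 21.3 kcal/mol above the minimum at the product end of the path. The calculation assigns the step a -8.9 kcal/mol reaction energy in electronic energy between the minima at the two ends of the path at B3LYP-D3(BJ)/ma-def2-SVP (with p functions on hydrogen) in a conductor-like polarizable continuum model of acetonitrile.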